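`[H]/N=[CH:2]/[CH2:4][NH:9][NH:5]C`

Student: Which bonds have to be made and broken in this step, and how high is its barrier?

Tutor: The bonds to look at are N5-C2, C4-C2 and N9-N5, in the reaction as drawn: `[H]/N=[CH:2]/[CH2:4][NH:9][NH:5]C>>[NH:9]=[CH2:4].[H]/N=[CH:2]/[NH:5]C`. This step is classed by the bonds that change in it: a carbon-nitrogen bond forms, a carbon-carbon bond breaks, a nitrogen-nitrogen bond breaks and a carbon-nitrogen single bond becomes a double bond; the other members are steps that start from one molecule, taken from a public data set and computed anew, that share this pattern. The class takes in which changing bonds share an atom and leaves out all else in a structure; in size the members go up to 9 non-hydrogen atoms.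

The reactant is one open chain. At one end, C2 carries a hydrogen and a double bond to an imine nitrogen, which bears a hydrogen of its own. C2 is bonded to C4, a methylene carbon, and C4 is bonded to N9. N9 bears one hydrogen and is bonded to N5, which bears one hydrogen and the methyl group at the other end of the chain. N9 and N5 make a hydrazine unit inside the chain, and C2 and N5 have no bond between them as drawn. N5-C2 forms. C4-C2 breaks. N9-N5 breaks. C4-N9 rises to a double bond. At the saddle point, the reacting atoms C2, C4, N9 and N5 form a ring of four atoms. The products are two molecules. One is methanimine, in which C4, a methylene carbon, and N9, with its hydrogen, share the double bond. The other is a formamidine: C2 now bears N5, and N5 bears C2, its hydrogen and the methyl group.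

Measured from the minimum at the reactant end of the path, the two barriers share one level, B3LYP-D3(BJ)/def2-SVP, which also gave geometries and harmonic frequencies; the gas counts as ideal, 1 atm, 298.15 K; in this class one molecule passes through the saddle point. The Gibbs free energy of activation is the electronic barrier plus the changes in zero-point energy and thermal enthalpy, plus the entropy term, which is minus the temperature times the change in entropy. -1.4 kcal/mol: that is the correction of this step, whose barrier is 62.7 kcal/mol in electronic energy and 61.3 kcal/mol in free energy. Among 55 steps of this class the correction runs from -4.3 kcal/mol to -1.0 kcal/mol in four cases of five, with -2.7 kcal/mol as its median; the step told here lies inside that range. To estimate a further step of this class, take 2.7 kcal/mol off its electronic barrier and expect to be within 1.7 kcal/mol, as for at least four in five counted steps. Tried on this step: 62.7 kcal/mol with 2.7 kcal/mol taken off comes to 60.0 kcal/mol; the calculation gives 61.3 kcal/mol: 1.3 kcal/mol off, inside the margin.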